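What the forecaster saw first: `C[Si](C)(C)[N:4]=[N+:6]=[N-:1].C/[CH:8]=[CH:9]\[N+](=O)[O-]>>C[Si](C)(C)[N:4]1[N:6]=[N:1][C@H:8](C)[C@@H:9]1[N+](=O)[O-]`. The step drawn here, read from left to right, is a 1,3-dipolar cycloaddition of an azide to an alkene. Partner A is `C[Si](C)(C)[N:4]=[N+:6]=[N-:1]`, which bears N1, N4 and N6, and partner B is `C/[CH:8]=[CH:9]\[N+](=O)[O-]`, which bears C8 and C9.

Reading the drawing: N1 is the terminal nitrogen of the azide, N6 the middle one, and N4 carries the trimethylsilyl group. In the other molecule C8 bears a methyl group and C9 bears the nitro group, and the two substituents stand cis across the carbon-carbon double bond. Two bonds form, N4-C9 and N1-C8, and the product is a five-membered ring built from N4, N6, N1, C8 and C9. In that ring N4-N6 drops to a single bond, and so does C9-C8.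

The forecaster thought the nitro group would lower the empty orbital of the alkene. It reasoned that the filled orbital of the azide would do the main work against that empty orbital. It reasoned that the largest coefficients should sit on N1 and C8, which would make N1-C8 the shorter contact, but it was mistaken about N1: the filled orbital of an azide has its largest coefficient on the substituted nitrogen, here N4. The forecaster expected N4-C9 to stay longer, and the silyl group on N4 should delay that bond further. The forecaster reasoned that the nitro group should bring the barrier down, while the methyl group and the cis arrangement should add some cost. The forecaster concluded that long distances and uneven bonding would mean an early transition state.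

Now the structure itself. Along the reaction coordinate, the path runs in one stage. Start at the nitrogen bearing silicon: the saddle point has N4-C9 measuring 2.08 Å at the transition state. The forecast of 2.40 Å for N4-C9 is 0.32 Å longer than the calculated value. Next, at the carbon bearing the methyl group, the optimised structure has N1-C8 measuring 1.98 Å, and the forecast of 2.15 Å for N1-C8 is 0.17 Å longer than the calculated value.

Bond orders come next. The bond orders are of Wiberg's kind, in the IAO basis and the charges are IAO charges, at B3LYP-D3(BJ)/def2-SVP. How far have the two new bonds come at the saddle point? In the calculation it carries an N4-C9 bond order of 0.38 at the transition state and an N1-C8 bond order of 0.47. The same saddle point has an N4-N6 bond order of 1.50, a C9-C8 bond order of 1.39 and an N6-N1 bond order of 2.00. Set against the ends of the path, N4-C9 stands at 36% of its change in bond order, and N1-C8 stands at 48% of its change in bond order. On average the two forming bonds stand at 42% of their change in bond order, and the structure has a synchronicity of 0.86 at the transition state. The blind forecast that the transition state would be early does not hold: the saddle point is central.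

The charges on two reacting atoms go in these notes as well. N4 has -0.53 e on N4 at the reactant end of the path and -0.40 e on N4 at the transition state. C8 has -0.06 e on C8 at the reactant end of the path and -0.10 e on C8 at the transition state. At the far end, the closed ring has N4-C9 measuring 1.42 Å at the product end of the path and N1-C8 measuring 1.48 Å.

That leaves the energy. Unless the sentence names something else, read every energy as electronic energy at M06-2X/def2-TZVP on geometries from B3LYP-D3(BJ)/def2-SVP in the gas phase and every barrier as measured from the separated molecules. Splitting the saddle point into its two distorted partners helps here: the 27.8 kcal/mol of electronic energy to distort partner A, the 11.7 kcal/mol of electronic energy to distort partner B and the electronic interaction energy of -26.5 kcal/mol between them add up to the barrier of 13.0 kcal/mol in electronic energy above the separated molecules at B3LYP-D3(BJ)/def2-SVP in the gas phase. The step as a whole carries a -26.6 kcal/mol reaction energy at M06-2X/def2-TZVP//B3LYP-D3(BJ)/def2-SVP in the gas phase, in electronic energy, between the separate, relaxed molecules of the two sides.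

Now a continuum medium around the reacting pair. The barrier, counted from the separated molecules, rises by 3.0 kcal/mol on the way from the gas phase into a conductor-like polarizable continuum model of acetonitrile, at B3LYP-D3(BJ)/def2-SVP, in electronic energy. The barrier, counted from the separated molecules, rises by 1.6 kcal/mol on the way from the gas phase into the SMD (solvation model based on density) continuum model of acetonitrile, at B3LYP-D3(BJ)/def2-SVP, in electronic energy.

The remaining question is the height of the barrier across methods. Keeping the structures of the saddle point and of the minima on both sides as B3LYP-D3(BJ)/def2-SVP gave them, the barrier in electronic energy above the separated molecules in the gas phase is 13.0 kcal/mol at B3LYP-D3(BJ)/def2-SVP, 12.5 kcal/mol at B3LYP-D3(BJ)/6-31G(d), 17.5 kcal/mol at M06-2X/6-311+G(d,p), 17.1 kcal/mol at ωB97X-D/def2-SVP and 22.2 kcal/mol at M06-2X/def2-TZVP. The blind forecast of 16.5 kcal/mol for the barrier in electronic energy above the separated molecules at M06-2X/def2-TZVP//B3LYP-D3(BJ)/def2-SVP in the gas phase lies 5.7 kcal/mol under the calculated value.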